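Student: Which bonds change in `C[C:4](C)=[S+:7][O-:2].COC[C:6](C(=O)OC)=[CH2:5]>>COC[C@@:6]1(C(=O)OC)[O:2][S:7][C:4](C)(C)[CH2:5]1`, and how high is the barrier of this step?

Tutor: Two bonds have to be made, C4-C5 and O2-C6, and no bond has to break. C4-S7 drops to a single bond, and C5-C6 drops to a single bond. S7-O2 is drawn as a single bond on both sides.

Take each reactant in turn. In `C[C:4](C)=[S+:7][O-:2]` the carbon C4 carries two methyl groups and is double-bonded to the sulfur S7, and S7 carries the oxygen O2. As drawn, S7 bears a formal plus charge and O2 a formal minus charge. That gives a chain of three atoms with C4 at one end and O2 at the other.

In `[CH2:5]=[C:6](COC)C(=O)OC` the double bond runs from the methylene end C5 to C6. C5 carries two hydrogens, and C6 carries the two substituents, a methoxymethyl group and a methyl ester group.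

Now join the ends of the chain to the ends of the double bond: C4 goes to C5, and O2 goes to C6, in the same step. Read around `COC[C@:6]1(C(=O)OC)[CH2:5][C:4](C)(C)[S:7][O:2]1` and you meet C6, O2, S7, C4 and C5, a ring of five atoms. No atom in this drawn product bears a formal charge. S7 now sits between O2 and C4, C4 still has its two methyl groups, and C6 has four different neighbours, which makes it a stereocentre.

The path between these structures has one saddle point. There the reacting atoms form a ring of five atoms, and the transition state is exo, with the ester carbonyl group s-cis to the reacting C5-C6 double bond. How high does it stand?

Each number in a solvent rests on single points at the gas-phase geometries, in electronic energy at B3LYP-D3(BJ)/def2-SVP, and is set against the gas phase; the barrier is counted from the complex of the two partners; up to 0.5 kcal/mol counts as about the same. The calculation arrives at a barrier of 18.1 kcal/mol in the gas phase. In acetonitrile the conductor-like model lowers the barrier by 0.3 kcal/mol and SMD lowers it by 1.1 kcal/mol: the first counts as about the same as in the gas phase. In toluene the conductor-like model lowers the barrier by 0.2 kcal/mol and SMD lowers it by 0.6 kcal/mol: the first counts as about the same as in the gas phase. In the conductor-like model the barrier comes out about the same in acetonitrile and in toluene: 0.1 kcal/mol apart. By charge is meant the IAO charge. The labelled atoms are C4, S7 and O2 of the first reactant and C5 and C6 of the second, where C4-C5 and O2-C6 form while C4-S7 and C5-C6 drop to single bonds. The labelled atoms bear 0.41 e less charge, whatever its sign, at the transition state than at the reactant end of the path. Of every 100 steps computed alike whose labelled atoms bear over 0.10 e less charge, signs aside, at the transition state, acetonitrile in the conductor-like model lowers the barrier in 31, leaves it about the same in 35 and raises it in 34: this step is one of the 35 with about the same barrier; in SMD acetonitrile lowers this step's barrier. B3LYP-D3(BJ)/def2-SVP puts this step's gas-phase barrier too low: on the same geometries ωB97M-V/def2-TZVP gives 25.2 kcal/mol.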